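The question is which bonds change between the labelled atoms in `O=c1o[cH:1][c:3](-c2ccccc2)[cH:8][cH:5]1.Cl[C:2]#[CH:4]>>O=C1O[C@H:1]2[C:3](c3ccccc3)=[CH:8][C@@H:5]1[C:2](Cl)=[CH:4]2`, and how high the barrier of this step is. As drawn, from left to right, this step is a Diels-Alder reaction of a 2-pyrone with an alkyne. Two bonds have to be made, C5-C2 and C1-C4, no bond breaks outright, and four bonds change their order: C8-C3, C5-C8, C3-C1 and C2-C4. The pyrone is a six-membered ring of five carbons and one oxygen. Starting from the ring oxygen, the ring runs through C1, C3, C8 and C5 to the carbonyl carbon, which closes it. C1, C8 and C5 each bear a hydrogen, and C3 bears a phenyl group. The reacting ends of this ring are C1, bonded to the ring oxygen, and C5, bonded to the carbonyl carbon. Chloroacetylene is the partner: C2 bears the chlorine, C4 bears a hydrogen, and C2-C4 is the triple bond. C5 bonds to C2, the chlorine-bearing carbon, and C1 bonds to C4, the hydrogen-bearing carbon. Within the pyrone, C3-C1 and C5-C8 each drop to a single bond and C8-C3 rises to a double bond. C2-C4 drops to a double bond. The product is new in its skeleton: C1 and C5 are bridgeheads linked by three two-atom bridges, namely the ring oxygen with the carbonyl carbon, C3 with C8, and C4 with C2. C1 now bears hydrogen, the ring oxygen, C3 and C4; C5 now bears hydrogen, the carbonyl carbon, C8 and C2. Electronic energies in the gas phase, barriers from the separated molecules; both levels on geometries from B3LYP-D3(BJ)/def2-SVP. -8.7 kcal/mol: by so much this step's barrier moves from B3LYP/def2-SVP, 26.8 kcal/mol, to B3LYP-D3(BJ)/def2-SVP, 18.1 kcal/mol. Of its class 163 steps are computed alike: for them that move has a median of -9.9 kcal/mol, and eight of ten lie between -11.0 kcal/mol and -8.7 kcal/mol: this step lies at the upper edge of that span. What to allow for on a next step of this class computed alike: 1.2 kcal/mol around the barrier at B3LYP/def2-SVP with the class's median added, as in eight of ten or more of these steps. For this step the sum is 16.9 kcal/mol and the barrier at B3LYP-D3(BJ)/def2-SVP 18.1 kcal/mol: 1.2 kcal/mol apart, within the allowance; taken as it is, the barrier at B3LYP/def2-SVP misses that at B3LYP-D3(BJ)/def2-SVP by 8.7 kcal/mol; this step is itself among the 163 steps counted.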